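`O[C:6]1=[CH:4][C@@H:1]2O[N:7]12`

The forecaster reasoned, on seeing the two structures, that losing the bond shared by the two small rings would open the cage into one flat five-membered ring. It reasoned that such a change should give up a great deal of energy, and that the step should therefore run strongly toward the product. The forecaster thought that the breaking bond would be weak and stretched before anything happens. It argued that the hydroxyl group and the lone pairs next to the two ends could steady whatever charge builds up there, and that this should keep the barrier down. Against this the forecaster pictured the ring oxygen and the hydrogen on C1 having to turn into the plane of the new ring, which it expected to cost something. From a weak bond and a large driving force it expected an early transition state, with the breaking bond stretched only moderately.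

Let us put the structures on the board ourselves. The reactant is `O[C:6]1=[CH:4][C@@H:1]2O[N:7]12`: a four-membered ring of C6, C4, C1 and N7, with a three-membered ring of C1, the oxygen and N7 sharing one edge with it. The product is `O[c:6]1[n:7]o[cH:1][cH:4]1`, a single five-membered ring. As drawn, N7-C1 breaks, and nothing new forms. The double bonds are redrawn around the ring: C1-C4 rises to a double bond, C6-C4 drops to a single bond, and C6-N7 rises to a double bond.

The data set of Grambow, Pattanaik and Green gives the saddle point and the energies at ωB97X-D3/def2-TZVP: electronic energies with zero-point energy in the gas phase, each side as the set optimised it. Ours, at B3LYP-D3(BJ)/def2-SVP on the set's geometries, are the bond orders (Wiberg, IAO basis), the IAO charges and any energy named at that level. The set checked that the motion of the imaginary mode fits the bonds that change, and it reports no path followed down from the saddle point. In the set the step runs the other way round, from the side told here as the product; the barrier at the set's level is counted from the set's own energies of the saddle point and of the side told here as the reactant.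

We begin with the bond that goes. The optimised structures have N7-C1 at 1.44 Å in the reactant and N7-C1 at 1.85 Å at the transition state. On that stretched distance, the forecast of 1.98 Å for N7-C1 was 0.13 Å too long, which counts as a hit.

Next we ask what the ring bonds look like at the saddle point. We find N7-C1 with a bond order of 0.41, and beside it C1-C4 with a bond order of 1.10. The other two stand as C6-C4 with a bond order of 1.44 and C6-N7 with a bond order of 1.13. The two ends of the breaking bond carry charge: C1 with a charge of 0.20 e in the reactant against C1 with a charge of 0.33 e at the transition state. For the nitrogen we read N7 with a charge of -0.18 e in the reactant and N7 with a charge of -0.34 e at the transition state. The vibrational analysis of this structure has a single imaginary frequency of 1008i cm-1. How far has the breaking bond come? In terms of bond order, N7-C1 has made 67% of its change in bond order at the transition state. The blind forecast that the transition state would be early does not hold: the saddle point is late.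

Now the energies. Between the two sides the calculation gives a reaction energy of -67.2 kcal/mol. For the way back that means a 92.0 kcal/mol reverse barrier above the product. The forward climb comes out as a barrier of 24.8 kcal/mol above the reactant. Against this height, the blind forecast of 16.0 kcal/mol for the barrier was 8.8 kcal/mol too low.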